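Bonds to make and break in `CC(C)[C@H:8]([C:5]#[CH:4])[O:3][CH:2]=[CH2:6]>>CC(C)[CH:8]=[C:5]=[CH:4][CH2:6][CH:2]=[O:3]`: C6-C4 has to form and O3-C8 has to break. As drawn, from left to right, this step is a propargyl Claisen-type [3,3]-sigmatropic rearrangement to an allene.

Now the reactant, `CC(C)[C@H:8]([C:5]#[CH:4])[O:3][CH:2]=[CH2:6]`, for my own later reading. It is an ether, with O3 linking two carbon arms. On one side stands C2, a vinyl carbon with one hydrogen, double-bonded to C6, the methylene end. On the other side stands C8, a stereocentre carrying one hydrogen, an isopropyl group and the ethynyl group. That ethynyl group is C5 triple-bonded to C4, and C4 is the alkyne end with its one hydrogen. The two atoms that have to join, C6 and C4, are the outer ends of these two arms. In the reactant, the chain between them runs through C2, O3, C8 and C5.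

Four further bonds change their order. C2-O3 rises to a double bond. C8-C5 rises to a double bond. C6-C2 drops to a single bond. C5-C4 drops from a triple to a double bond. At the saddle point the reacting atoms form a ring of six: O3, C2, C6, C4, C5, C8.

The product, `CC(C)[CH:8]=[C:5]=[CH:4][CH2:6][CH:2]=[O:3]`, is an open chain with two new features: an allene with C5 at its centre, and an aldehyde at C2. C8 now bears the isopropyl group and its hydrogen, and C4 now bears C6 and its hydrogen. The product is drawn with no stereo mark. No hydrogen changes its atom anywhere in the step.

Counted from the reactant at its lowest located minimum: electronic energies, gas phase, geometries from B3LYP-D3(BJ)/def2-SVP throughout. At B3LYP-D3(BJ)/def2-SVP this step's barrier is 28.0 kcal/mol, at ωB97M-V/def2-TZVP 32.8 kcal/mol: a move by +4.8 kcal/mol. Among the 112 steps of its class computed alike the median move is +4.7 kcal/mol; between +4.0 kcal/mol and +6.5 kcal/mol lie eight of ten: this step lies inside that span. In eight of ten or more of these steps the class's median, added to the barrier at B3LYP-D3(BJ)/def2-SVP, gave the barrier at ωB97M-V/def2-TZVP to within 1.8 kcal/mol: on a next step of the class computed alike allow for that much. On this step itself 28.0 kcal/mol with the median added gives 32.7 kcal/mol, 0.1 kcal/mol from the 32.8 kcal/mol at ωB97M-V/def2-TZVP: within that allowance; without the median added the miss is 4.8 kcal/mol; this step is itself among the 112 steps counted.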